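`O=[C:6]1[CH:7]=[CH:2][C@@:3]1(F)c1ccco1`

Study notes, fluoro furyl cyclobutenone. Start at C3: it carries a fluorine and a furan ring, the furan attached through the carbon next to its own oxygen, and C3 has no hydrogen. Its ring neighbour C6 is the carbonyl carbon. C7 and C2 carry one hydrogen each and share a carbon-carbon double bond. The reaction as drawn: `O=[C:6]1[CH:7]=[CH:2][C@@:3]1(F)c1ccco1>>O=[C:6]=[CH:7]/[CH:2]=[C:3](\F)c1ccco1`. The step drawn here, read from left to right, is an electrocyclic ring opening of a cyclobutenone to a vinylketene.

The reactant has a four-membered ring made of carbon alone. Going round it, the atoms run C6, C7, C2, C3, and the ring is shut by the single bond C6-C3, which joins the carbonyl carbon to the carbon with the fluorine and the furan. C3 is the one stereocentre in the reactant: fluorine, furan, C2 and C6 make four different groups on it. C6-C3 breaks. That is the one bond lost, and no bond forms between atoms that were apart. The other three changes are changes of order between atoms that stay bonded. C6-C7 rises to a double bond, C2-C3 rises to a double bond, and C7-C2 drops to a single bond. The carbonyl oxygen stays on C6, and the furan stays on C3 with its own bonds as drawn on both sides.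

The product is an open chain. C6 now bears two double bonds, one to the oxygen and one to C7, which makes the ketene end. C3 now bears the fluorine and the furan on the new alkene C2-C3, drawn with the fluorine and C7 on the same side.

In this class one molecule passes through the saddle point; level, geometries and harmonic frequencies: B3LYP-D3(BJ)/def2-SVP, gas phase; both barriers count from the minimum at the reactant end of the path. The energy that vibrations keep at absolute zero, the zero-point energy, differs between starting point and saddle point: that difference is added. 26.5 kcal/mol in electronic energy, 24.8 kcal/mol with zero-point energy: a correction of -1.7 kcal/mol. 96 reactions counted for the class: a median correction of -1.6 kcal/mol, four in five between -1.8 kcal/mol and -1.4 kcal/mol. Among these reactions a correction of -1.6 kcal/mol brought the electronic barrier to the one with zero-point energy, within a margin of 0.2 kcal/mol, in at least four cases in five. 26.5 kcal/mol less 1.6 kcal/mol leaves 24.9 kcal/mol; computed: 24.8 kcal/mol; the gap, 0.1 kcal/mol, lies inside the margin.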